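`C[C:9]1=[C:2](C)[C@H:4](CC#N)[C:7]1=O`

The groups on the atoms that react can be read straight from the drawing. C7 carries the carbonyl oxygen. C9 and C2 each carry one methyl group, and the double bond of the reactant joins these two carbons. C4 carries one hydrogen and a cyanomethyl group, so the methylene carbon of that group stands next to a reacting atom and the cyano group stands one carbon further out. C4 is also the stereocentre of the reactant, and it is bonded to both C2 and C7.

The step as drawn is `C[C:9]1=[C:2](C)[C@H:4](CC#N)[C:7]1=O>>C[C:9](/[C:2](C)=[CH:4]\CC#N)=[C:7]=O`. The reactant, `CC1=C(C)[C@H](CC#N)C1=O`, is a cyclobutenone, and its ring holds four carbon atoms. The product, `CC(=C=O)/C(C)=C\CC#N`, is an open-chain vinylketene, with no ring left.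

Setting the two drawings side by side gives the changes in bonding. C7-C4 breaks, and it is the one bond that is lost outright. C7-C9 rises to a double bond. C2-C4 rises to a double bond. C9-C2 drops to a single bond. In the product, C7 is doubly bonded to both C9 and its oxygen, which makes up the ketene unit. C4 is no longer a stereocentre: it now carries its hydrogen and the cyanomethyl group and is doubly bonded to C2. The product as drawn has the cyanomethyl group on the same side of that double bond as C9. The methyl groups stay on the carbons that carried them in the reactant.

The drawings establish connectivity and say nothing about energy. How high, then, is the saddle point between these two structures?

Each number in a solvent rests on single points at the gas-phase geometries, in electronic energy at B3LYP-D3(BJ)/def2-SVP, and is set against the gas phase; the barrier is counted from the minimum at the reactant end of the path; up to 0.5 kcal/mol counts as about the same. For this ring opening, the calculation gives a barrier of 30.1 kcal/mol in the gas phase. For acetonitrile, the conductor-like model raises the barrier by 2.6 kcal/mol; SMD raises it by 2.9 kcal/mol. For toluene, the conductor-like model raises the barrier by 1.4 kcal/mol; SMD raises it by 1.7 kcal/mol. Acetonitrile leaves the barrier 1.2 kcal/mol above where toluene leaves it, both in the conductor-like model. The charges are IAO charges. The labelled atoms are, as drawn, the ring carbons C7, C9, C2 and C4, and the bonds that change at them are C7-C4, which breaks, C7-C9 and C2-C4, which rise to double bonds, and C9-C2, which drops to a single bond. The labelled atoms bear 0.18 e more charge, whatever its sign, at the transition state than at the reactant end of the path. In every 100 steps computed alike whose labelled atoms bear over 0.10 e more charge, signs aside, at the transition state, acetonitrile in the conductor-like model lowers the barrier in 64, raises it in 16 and leaves it about the same in 20: this step belongs to the 16 with the higher barrier; in SMD acetonitrile raises this step's barrier.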